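Let us start with what sits on the reacting atoms. The diene `Cl[C:9]1=[CH:3]C[CH:4]=[CH:8]1` is a five-membered ring in which C3, C9, C8 and C4 carry the two double bonds, a methylene group joins C3 to C4, and the chlorine stands on C9, next to the terminus C3. The partner `[CH2:6]=[CH:1]C(=O)OC` has the methyl ester group on C1, and C6 is its bare methylene end. Written out with labels, the step is `Cl[C:9]1=[CH:3]C[CH:4]=[CH:8]1.COC(=O)[CH:1]=[CH2:6]>>COC(=O)[C@@H:1]1[C@@H:3]2C[C@@H:4]([CH:8]=[C:9]2Cl)[CH2:6]1`. Two bonds form, C3-C1 and C4-C6. C3-C9 drops to a single bond, C8-C4 drops to a single bond, C1-C6 drops to a single bond, and C9-C8 rises to a double bond. At the saddle point the reacting atoms make a ring of six atoms, and the path we look at is the exo one with the ester s-cis.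

What would one say before seeing any number? The forecaster reasoned that the ring pins the diene ends close, so that the climb should cost little reorganisation. It thought the ester should ease the approach of the alkene, while the chlorine was expected to slow things slightly. The forecaster argued that two pi bonds are traded for two sigma bonds, so that a strong release of energy should result, and it reasoned that the chlorine should make the product a little less stable.

Now we need a convention: barriers are counted from the separated molecules; unless something else is named they are given in electronic energy, in the gas phase, at ωB97M-V/def2-TZVP//B3LYP-D3(BJ)/def2-SVP. For the saddle point the calculation finds a 12.9 kcal/mol barrier in electronic energy above the separated molecules at ωB97M-V/def2-TZVP//B3LYP-D3(BJ)/def2-SVP in the gas phase. On that height, the blind forecast of 16.0 kcal/mol for the barrier in electronic energy above the separated molecules at ωB97M-V/def2-TZVP//B3LYP-D3(BJ)/def2-SVP in the gas phase was 3.1 kcal/mol too high. The other side of the profile is a reaction energy in electronic energy between the separate, relaxed molecules of the two sides at ωB97M-V/def2-TZVP//B3LYP-D3(BJ)/def2-SVP in the gas phase that comes to -31.5 kcal/mol. The blind forecast of -37.0 kcal/mol for the reaction energy in electronic energy between the separate, relaxed molecules of the two sides at ωB97M-V/def2-TZVP//B3LYP-D3(BJ)/def2-SVP in the gas phase was 5.5 kcal/mol too low.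

The same saddle point carries other numbers as we change the kind of energy. With the vibrational ground level included, going from electronic energy to electronic energy with zero-point energy at B3LYP-D3(BJ)/def2-SVP in the gas phase raises the barrier, counted from the separated molecules, by 2.1 kcal/mol. The enthalpy of activation is the difference in enthalpy between the transition state and the starting molecules, thermal energy of motion included. Here we get a 14.1 kcal/mol barrier in enthalpy above the separated molecules at ωB97M-V/def2-TZVP//B3LYP-D3(BJ)/def2-SVP in the gas phase. The next kind we write on the board is a 28.2 kcal/mol barrier in free energy (harmonic, 1 atm) above the separated molecules at ωB97M-V/def2-TZVP//B3LYP-D3(BJ)/def2-SVP in the gas phase. Treating the low modes differently, we have a 28.8 kcal/mol barrier in free energy (low modes after Grimme, 1 atm) above the separated molecules at ωB97M-V/def2-TZVP//B3LYP-D3(BJ)/def2-SVP in the gas phase. Changing the standard state as well leaves us with a 26.9 kcal/mol barrier in free energy (low modes after Grimme, 1 M) above the separated molecules at ωB97M-V/def2-TZVP//B3LYP-D3(BJ)/def2-SVP in the gas phase.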